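Look at what sits on the reacting atoms in the reaction as drawn: `C/[N:2]=[N+:4](\C)[N-:6]c1ccccc1.CO[C:1]#[CH:8]>>CO[C:1]1=[CH:8][N:2](C)[N:4](C)[N:6]1c1ccccc1`. What do you find on the chain of three nitrogen atoms? N2 carries a methyl group, N4 in the middle carries a second methyl group, and N6 at the other end carries a phenyl group. What do you find on the triple bond? C1 carries a methoxy group, attached through its oxygen, and C8 carries a hydrogen atom. The chain also bears the formal charges: N4 is drawn with a plus charge and N6 with a minus charge. N2-N4 is drawn as a double bond and N4-N6 as a single bond.

The step drawn here, read from left to right, is a 1,3-dipolar cycloaddition of an azimine to an alkyne.

The azimine is `C/[N:2]=[N+:4](\C)[N-:6]c1ccccc1`, the alkyne is `[CH:8]#[C:1]OC`, and the product is `CO[C:1]1=[CH:8][N:2](C)[N:4](C)[N:6]1c1ccccc1`. Which bonds have to change? Two bonds form. N2-C8 forms, a new bond from the methyl-bearing end of the chain to the carbon with the hydrogen atom. N6-C1 forms, a new bond from the phenyl-bearing end of the chain to the carbon with the methoxy group. N2-N4 drops to a single bond. C8-C1, a triple bond in the alkyne, stands as a double bond in the product. What breaks outright? Nothing does: every bond drawn on the left still stands on the right, with two new ones beside them.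

And the formal charges? The product is drawn with none: N2, N4 and N6 are each neutral nitrogen atoms with three single bonds. Now walk round the product. It holds one new ring, through C1, C8, N2, N4 and N6. Every group stays on its atom: the methoxy group on C1, the hydrogen atom on C8, the methyl groups on N2 and N4, the phenyl group on N6. You therefore find the two methyl groups on neighbouring nitrogen atoms, and the phenyl-bearing N6 right beside the methoxy-bearing C1.

At the saddle point the reacting atoms form a ring of five atoms. A path was followed from that saddle point to both ends. How far have the two forming bonds come at the saddle point, and where does that stand among the steps of this class?

At B3LYP-D3(BJ)/def2-SVP in the gas phase: electronic energies, counted from the complex of the two partners; a bond's progress is the share made of its change in Wiberg bond order between the path's two ends.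

This step's barrier is 18.9 kcal/mol and its reaction energy -53.5 kcal/mol.

The saddle point in numbers: N2-C8 2.10 Å (bond order 0.35) and N6-C1 2.22 Å (bond order 0.29).

31%: so far, on the mean, the two forming bonds have come at the saddle point; over 158 steps of the class, computed alike, the median is 30%, and the middle eight tenths run from 28% to 32%: this step lies at the upper edge of that span, within a point of its end.

Halved at the median of their reaction energies, -51.5 kcal/mol, these steps show a median of 29% at the saddle points of the more downhill half and of 30% in the other half: within a point of each other: in this class the two halves do not part; this step is of the more downhill half.

Taken class by class, 87 classes computed alike: the classes' saddle points lie at a median of 27% in the third with the most downhill median reaction energies (-107.9 kcal/mol to -31.5 kcal/mol), 39% in the middle third, 51% in the third at the uphill end (-9.5 kcal/mol to +39.7 kcal/mol); this step's class, at -51.5 kcal/mol, belongs to the first third; for related steps textbooks know this direction, the more downhill the earlier the saddle point, as the Hammond postulate.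

In this step's class the bonds have come within 2 points of the class's median in eight of ten or more of the steps: so much to allow for on a next step of the class.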